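Notes on the amide-nitrogen shift, starting from the drawing: `C=N/[C:2](O)=[CH:7]\[C:4](=[O:8])[NH2:9]>>C=N[C:2](O)([CH:7]=[C:4]=[O:8])[NH2:9]`

Which of the labelled carbons, C2, C7 or C4, picks up negative charge on the way to the transition state?

As drawn, the reactant `C=N/[C:2](O)=[CH:7]\[C:4](=[O:8])[NH2:9]` is a chain: an imine nitrogen with a methylene end sits on C2, C2 also carries a hydroxyl group and is double-bonded to C7, and C7 is joined to the primary amide carbon C4. The product `C=N[C:2](O)([CH:7]=[C:4]=[O:8])[NH2:9]` has the amino group on C2 and a ketene unit made of C7, C4 and O8. C2-N9 forms. C4-N9 breaks. C2-C7 drops to a single bond, and C4-C7 rises to a double bond. At the transition state C2, C7, C4 and N9 make a four-membered ring, with the carbonyl oxygen O8 outside it.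

Bond by bond, the Wiberg order (IAO basis, at B3LYP-D3(BJ)/def2-SVP) at the reactant end of the path, then at the transition state, then at the product end: C2-N9 0.02, 0.41, 1.02; C4-N9 1.23, 0.85, 0.02; C2-C7 1.67, 1.15, 0.95; C4-C7 1.01, 1.33, 1.68; C4-O8 1.66, 1.70, 2.07.

The amino nitrogen N9 sits on the amide carbon in the reactant and on the hydroxyl-bearing carbon in the product. In the calculation on this amino group, the synchronicity at the transition state is 0.89: it is counted only over the bonds that form or break (C2-N9 and C4-N9), not over those that only change their order, and 1 would mean that all of them have gone through the same share of their change in bond order.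

In e, and in the order reactant end of the path, transition state, product end, the labelled atoms bear these IAO charges, at B3LYP-D3(BJ)/def2-SVP: C2 0.29, 0.44, 0.41; C7 -0.21, -0.40, -0.37; C4 0.42, 0.39, 0.45; N9 -0.49, -0.45, -0.55; O8 -0.49, -0.48, -0.27.

C7 is the carbon bearing the single hydrogen, the middle atom between C2 and the amide carbon C4. By the computed charges, among the labelled atoms C7 has become more negative by 0.19 e on the way to the transition state, more than any other.

C2 is the carbon that holds the hydroxyl group and the imine nitrogen, and it is where N9 lands. For this atom, among the labelled atoms C2 has become more positive by 0.15 e on the way to the transition state, more than any other.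

Over the five labelled atoms, from the hydroxyl-bearing carbon to the carbonyl oxygen O8, about half of the shift in charge on the labelled atoms is done by the transition state.

Moving the amino group from C4 across to C2 through the four-membered ring comes out with a barrier of 52.9 kcal/mol in electronic energy above the minimum at the reactant end of the path at ωB97M-V/def2-TZVP//B3LYP-D3(BJ)/def2-SVP in the gas phase.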